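`[CH2:5]=[N+:7]=[N-:3].COC[C:2]#[CH:1]>>COC[C:2]1=[CH:1][CH2:5][N:7]=[N:3]1`

`C[CH:5]=[N+:7]=[N-:3].COC[C:2]#[CH:1]>>COC[C:2]1=[CH:1][C@H:5](C)[N:7]=[N:3]1`

Taken from left to right as drawn, each of the two reactions is a 1,3-dipolar cycloaddition of a diazo compound to an alkyne.

Same in the hydrogen member and the methyl member: the left-hand side holds the alkyne, with terminal carbon C1, inner carbon C2 and a methoxymethyl group on C2, plus a diazo compound in which C5 is bound to N7 and N7 to N3. Each left-hand side is two separate molecules; each right-hand side is one molecule, a five-membered ring of C2, C1, C5, N7 and N3. The right-hand side has two bonds that the left-hand side lacks: C5-C1 and N3-C2. No bond is gone outright. C5-N7 drops to a single bond, C1-C2 is triple on the left and double on the right, and the formal charges on N7 and N3 are gone. The changed group sits directly on C5, an atom whose bonds change: C5 carries one hydrogen in both members, and its other position holds a hydrogen in the hydrogen member and a methyl group in the methyl member, on both sides of the arrow.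

Lower means further towards the negative; at 1.0 kcal/mol or less apart, two reaction energies are too close to call; reactants and products keep the structures optimised at B3LYP-D3(BJ)/def2-SVP, at whichever level their energy is computed; either member's reaction energy is a difference between the separate, relaxed molecules of the two sides: right-hand side less left-hand side; the reaction energies compared are electronic ones, for the gas phase.

Taken at B3LYP-D3(BJ)/def2-SVP, the reaction energy is -56.9 kcal/mol in the hydrogen member's case and -57.9 kcal/mol in the methyl member's; neither is named as the lower, since 1.0 kcal/mol is too close to call.

The reaction energies at ωB97M-V/def2-TZVP are -58.9 kcal/mol (the hydrogen member) and -60.7 kcal/mol (the methyl member); the difference comes to 1.8 kcal/mol, and the lower value belongs to the methyl member.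

The difference, the methyl member's reaction energy less the hydrogen member's, is what a formal exchange would cost or give: the methyl member's reaction forwards together with the hydrogen member's backwards.

As the level changes, the hydrogen member's reaction energy shifts by -2.0 kcal/mol, the methyl member's by -2.8 kcal/mol: the difference goes from -1.0 kcal/mol to -1.8 kcal/mol, a change of 0.8 kcal/mol.

Within the class (566 counted pairs from 491 reactions), the median sizes are 2.5 kcal/mol for the shift of a reaction energy and 0.5 kcal/mol for the change of a difference; in eight pairs out of ten the change stays at 1.4 kcal/mol or less; 448 pairs can be ranked at B3LYP-D3(BJ)/def2-SVP, and at ωB97M-V/def2-TZVP the ranking is unchanged in 405, reversed in 11 and lost, as too close, in 32; this pair was itself counted for the class.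

In the case of one more pair from this class, take the difference at ωB97M-V/def2-TZVP to be its value at B3LYP-D3(BJ)/def2-SVP: within 1.4 kcal/mol of that value eight times out of ten; the ranking is kept in 405 of 448 ranked pairs; single reaction energies are shifted at least twice as much, 2.5 kcal/mol against 0.5 kcal/mol in the median; the accuracy of either level is not what these counts test.

For this pair the rule is off by 0.8 kcal/mol, a miss within the 1.4 kcal/mol that covers eight pairs in ten; at B3LYP-D3(BJ)/def2-SVP no lower member can be named, while at ωB97M-V/def2-TZVP the methyl member lies lower.

How often such an estimate holds was counted on some computed cases of the class; for further cases it may hold less often.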